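Study note, one step. What the forecaster could see: the structures, the bonds that change, the level and the medium. What it could not see: any number from the calculation. The reaction as drawn: `C(/C=N/c1c(N[C:3]([O:1][C:7](C)([CH3:5])C)=[O:6])n(C)c(n(c1=O)C)=O)=C\c1cc(Cl)ccc1>>c1(cc(Cl)ccc1)/C=C/C=N/c1c(N[C:3]([OH:6])=[O:1])n(C)c(n(c1=O)C)=O.[CH2:5]=[C:7](C)C`. In kind, the step is a loss of isobutene from a tert-butyl carbamate.

Reading the drawing. In the reactant C3 bears the carbonyl oxygen O6 and the single-bonded oxygen O1. O1 is also bonded to the tertiary carbon C7, and C5 is one of the three methyl carbons on C7. H5 sits on C5. O6-H5 forms, while O1-C7 and C5-H5 break. C3-O6 turns into a single bond, and C3-O1 turns into a double bond. C7-C5 becomes double as well.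

The forecaster pictured O6 taking H5 from C5 while O1-C7 broke. It reasoned that a tertiary carbon would stabilise positive charge well. It expected O1-C7 to stretch ahead of the proton transfer. It expected the saddle point to look like a tert-butyl cation held against a carbamate anion. The forecaster judged that the basic carbonyl oxygen would pull on a methyl hydrogen made acidic by the developing cation. It expected H5 to lie roughly between C5 and O6 with O6-H5 not fully formed.

For the barrier, the forecaster reasoned that the nitrogen lone pair would make O6 more basic. It reasoned that the electron-poor ring on that nitrogen would make the leaving group somewhat better. It expected these two effects to roughly offset. It argued that the gas phase would offer nothing to stabilise the charge separation and that this would raise the barrier.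

Now the calculation. A neural network potential named OrbMol v2 yielded energies and coordinates. The potential stands in for ωB97M-V/def2-TZVPD. A small network trained on like steps at the potential's target DFT level corrected each electronic energy. Values are gas-phase free energy (Grimme's treatment of low modes, at 298 K and 1 atm), measured from the reactant-side minimum. The step has an activation barrier of 35.9 kcal/mol. The blind forecast of 37.0 kcal/mol for the barrier lies 1.1 kcal/mol over the calculated value. Next comes an energy of reaction of 10.3 kcal/mol between the path's two minima, where the products remain together as one complex. The barrier is that of one starting conformer.

On to the geometry, and C5-H5 comes up here. The reactant gives C5-H5 at 1.09 Å at the reactant end of the path, and at the transition state the computation gives C5-H5 measuring 1.24 Å in the transition state. GFN2-xTB gave the Wiberg bond orders. Around C3 the saddle point shows a C3-O6 bond order of 1.38 at the saddle point and a C3-O1 bond order of 1.49. At C5 it shows a C5-H5 bond order of 0.55 and a C7-C5 bond order of 1.37. The other two bonds give an O1-C7 bond order of 0.15 and an O6-H5 bond order of 0.26.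

Then O1-C7. Computed, the reactant has O1-C7 of length 1.47 Å in the path's first minimum and the saddle point has O1-C7 measuring 2.27 Å in the transition structure. The guess of 2.30 Å for O1-C7 is 0.03 Å longer than the calculated value.

Now the new bond on O6. The product shows an O6-H5 separation of 0.98 Å at the product end of the path, and the computed saddle point shows O6-H5 of length 1.43 Å in the transition structure. The forecast of 1.30 Å for O6-H5 is 0.13 Å shorter than the calculated value. The thermal terms were taken from the uncorrected potential.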